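Student: The same tetraamino diene is drawn going to two different products; which bonds change in each case, and what do the calculations say about the two saddle points?

Tutor: Begin with the fork itself. Both channels have the same reactant, `[CH2:7]=[C:3](N)[C:2]([NH2:5])=[C:1](N)N`, a chain of four carbons with two double bonds as drawn. One terminus is C1, which carries two amino groups. Next to it stands C2 with the amino nitrogen N5, then C3 with its own amino group, and the other terminus is the methylene carbon C7.

Channel 1 is written `C=[C:3](N)[C:2](=[C:1](N)N)[NH2:5]>>C=[C:3](N)[C:1](N)(N)[C-:2]=[NH2+:5]`. Here C1-C3 forms and C2-C3 breaks. The group built on C3 is attached to C2 in the reactant and to C1 in the product. The product is drawn with a negative formal charge on C2 and a positive one on N5, the C2-N5 bond has gone from single to double, and C1 now holds four single bonds. At the saddle point C1, C2 and C3 make up a ring of three atoms, while N5 stands outside that ring.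

Channel 2 is written `N[C:3](=[CH2:7])[C:2](N)=[C:1](N)N>>N[C:3]1=[C:2](N)[C:1](N)(N)[CH2:7]1`. Here C1-C7 forms, and no bond of the chain breaks. The two termini of the chain are joined, so the product `N[C:3]1=[C:2](N)[C:1](N)(N)[CH2:7]1` holds a ring of four carbons. The double bond drawn in that product lies between C2 and C3. The reacting atoms at this saddle point are C1, C2, C3 and C7, and they form a ring of four atoms.

That leaves several questions open. How close have the carbon atoms come at each saddle point? How far have the bonds of channel 1 changed? How high is each barrier, and where does each product lie in energy?

Take the geometry of channel 1 to begin with. The optimised saddle point shows lengths of 1.85 Å for C1-C3 and 1.89 Å for C2-C3 at the transition state of channel 1. Setting the two distances side by side, C1-C3 at the transition state of channel 1, 1.85 Å, is shorter than C2-C3, 1.89 Å. A word on the measure of bonding is needed before any talk of progress: the bond orders are of Wiberg's kind, in the IAO basis, at B3LYP-D3(BJ)/def2-SVP on the data set's geometries. By that measure, the two forming and breaking bonds have made 57% of their change in bond order on average at the transition state of channel 1. The same analysis yields a synchronicity of 0.95 at the transition state of channel 1.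

Now channel 2, where only one new bond is drawn. Its saddle point has a C1-C7 distance of 2.21 Å at the transition state of channel 2. On where the two saddle points stand between their reactant and their product: the transition state is central in both channels.

Energies come next, and they need a convention: the level is B3LYP-D3/TZVP in the gas phase and the energies are given in electronic energy, unless something else is named; a barrier is counted from the reactant as the data set optimised it on its own. The energies are the RGD1 data set's own, at B3LYP-D3/TZVP; the set assigned each saddle point to its reaction with a trained classifier and reports no path followed from any of them at a DFT level; bond orders and charges are ours, at B3LYP-D3(BJ)/def2-SVP on the data set's geometries.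

With that fixed, what do the products look like in energy? The calculation finds that the reaction energy in electronic energy at B3LYP-D3/TZVP in the gas phase (between the molecules of the two sides, each as the data set optimised it on its own) on channel 2, 22.4 kcal/mol, is lower than that on channel 1, 42.4 kcal/mol.

Then the barriers, both counted in one and the same manner. Computed for the two saddle points, from channel 1 to channel 2 the barrier in electronic energy at B3LYP-D3/TZVP in the gas phase (above the reactant as the data set optimised it on its own) goes down by 25.1 kcal/mol, from 68.4 kcal/mol to 43.3 kcal/mol.

One caution belongs with that comparison, and it concerns what else this reactant can do. No winner is named among these channels: the data set holds further channels from this reactant that are not told here.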